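Reading straight off the drawing, `COC1=[CH:1][C@@:9]2(C3OCCO3)[N:5]=[N:7][C@@H:4]1[N:10]=[N:3]2>>COc1[cH:4][n:7][n:5][c:9](C2OCCO2)[cH:1]1.[N:3]#[N:10]`, C9 carries a dioxolane ring, attached through the ring carbon between its two oxygens, while C4 carries one hydrogen and sits right beside the carbon that bears the methoxy group. C1, next to C9, has one hydrogen and is drawn double-bonded to that methoxy-bearing carbon. The step drawn here, read from left to right, is a retro-Diels-Alder loss of dinitrogen from the bicyclic adduct of an azine and an alkyne. The left side is one molecule, a bicyclic cage with C9 and C4 as its two bridgeheads. Three bridges of two atoms each link them: N5 and N7, with N5 on C9 and N7 on C4; N3 and N10, with N3 on C9 and N10 on C4; and C1 with the methoxy-bearing carbon. Both nitrogen bridges are drawn with a double bond between their atoms. Any two bridges with the bridgeheads make a ring of six atoms. The right side is two separate molecules. One is dinitrogen, made of N3 and N10. The other is a pyridazine, with N5 and N7 as its adjacent ring nitrogens; it bears the methoxy group and the dioxolane ring, and C1 stands between the two carbons that carry them. Two bonds break, C4-N10 and N3-C9, and no bond forms between atoms that were apart. N10-N3 rises to a triple bond. C4-N7, C9-N5 and C9-C1, each drawn single in the cage, gain double-bond character as ring bonds of the pyridazine. N5-N7 is double in the cage and a ring bond of the pyridazine on the product side. The energies are electronic, in the gas phase; one set of geometries, optimised at B3LYP-D3(BJ)/def2-SVP, serves both levels; each reaction energy is taken between the separate, relaxed molecules of the two sides. From B3LYP-D3(BJ)/def2-SVP to B3LYP-D3(BJ)/def2-TZVP this step's reaction energy goes from -61.5 kcal/mol to -66.1 kcal/mol: the reaction energy shifts by -4.6 kcal/mol. For this class (54 counted steps), the shift has its median at -4.2 kcal/mol; -4.8 kcal/mol to -4.0 kcal/mol holds eight of ten; this step, one of those counted, lies inside that span. With a further step of this class in hand, take 4.2 kcal/mol off its reaction energy at B3LYP-D3(BJ)/def2-SVP to estimate the one at B3LYP-D3(BJ)/def2-TZVP, give or take 0.6 kcal/mol, that span's farthest reach from its median; such a margin covers the move from one level to the other and says nothing of the error left at the second. This step by the rule: -61.5 kcal/mol less 4.2 kcal/mol comes to -65.7 kcal/mol, where B3LYP-D3(BJ)/def2-TZVP gives -66.1 kcal/mol; the difference, 0.4 kcal/mol, is inside the margin; the rule aside, 4.6 kcal/mol separates the value at B3LYP-D3(BJ)/def2-SVP from the value at B3LYP-D3(BJ)/def2-TZVP.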